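Student: What happens, bond by bond, when the two molecules in `c1csc([C:5]#[N+:9][O-:3])c1.CO[C:7]#[CH:4]>>CO[c:7]1[o:3][n:9][c:5](-c2cccs2)[cH:4]1` react?

Tutor: Let us take it slowly and start with the bonds. Two bonds have to be made, C5-C4 and O3-C7, and the drawing marks none for breaking. In the partner on the left, C5 carries the thiophene ring and is triple-bonded to N9, and N9 in turn carries O3; the formal charges are plus on N9 and minus on O3. In the other partner, C4 is the terminal alkyne carbon with its hydrogen, and C7 carries the methoxy group. Those two carbons are joined by a triple bond as drawn, and so are C5 and N9.

Now read the right-hand side. O3, N9, C5, C4 and C7 make up a new ring of five atoms, with the methoxy group on C7 and the thiophene ring on C5. It helps to walk round that ring: O3 is bonded to N9, N9 to C5, C5 to C4, C4 to C7, and C7 back to O3. Three of those links exist in the partners as drawn, and the other two are the new bonds. The step drawn here, read from left to right, is a 1,3-dipolar cycloaddition of a nitrile oxide to an alkyne.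

We need two conventions in order to follow the atoms. What follows is electronic energy at B3LYP-D3(BJ)/def2-SVP in the gas phase, with each barrier counted from the complex of the two partners, wherever nothing else is named. By bond order is meant the Wiberg bond order in the IAO basis.

Take the two atom pairs C5-C4 and O3-C7: the point at 2% of the stretch of the path in which the bonds change has an electronic energy at B3LYP-D3(BJ)/def2-SVP in the gas phase of 11.7 kcal/mol above the complex of the two partners, with 2.43 Å for C5-C4 (bond order 0.09), 2.74 Å for O3-C7 (0.05).

How high is the climb to the transition state? The calculation finds a 15.0 kcal/mol barrier in electronic energy above the complex of the two partners at B3LYP-D3(BJ)/def2-SVP in the gas phase. Beside it stands an 18.0 kcal/mol barrier in electronic energy above the complex of the two partners at ωB97M-V/def2-TZVP//B3LYP-D3(BJ)/def2-SVP in the gas phase.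

Where does the transition state lie? 17% of the stretch of the path in which the bonds change lies before the transition state. The two forming bonds have made 17% of their change in bond order at the transition state, on average: by that measure (under 40% early, over 60% late) it is early; where it lies on the way, in per cent of the stretch, is another measure.

Do C5-C4 and O3-C7 change together, or one after the other? Along the path O3-C7 lags behind C5-C4. In numbers, C5-C4 reaches half of its change at 35% of the stretch of the path in which the bonds change, and O3-C7 reaches half of its change at 63% of that stretch. The path runs in one stage.

Go back to the same two pairs, C5-C4 and O3-C7: the point at 98% of the stretch of the path in which the bonds change has an electronic energy at B3LYP-D3(BJ)/def2-SVP in the gas phase of 72.7 kcal/mol below the complex of the two partners, with 1.46 Å for C5-C4 (bond order 1.18), 1.46 Å for O3-C7 (1.02). The path goes on beyond the point at 98% of that stretch: the energy there is still 10.6 kcal/mol above the minimum at the product end of the path. The step has a -83.3 kcal/mol reaction energy in electronic energy between the minima at the two ends of the path at B3LYP-D3(BJ)/def2-SVP in the gas phase.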